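In `O[CH:4]=[O:8].C[C:7](N)=[CH2:9]>>C[C:7]1(N)[CH:4](O)[O:8][CH2:9]1` the bonds to be made are C7-C4 and C9-O8, and C7-C9 drops to a single bond and C4-O8 drops to a single bond. Sorted by what happens to the bonds, this step stands with steps that start from two molecules, from a public data set, recomputed alike, in which likewise a carbon-carbon bond forms, a carbon-oxygen bond forms, a carbon-carbon double bond becomes a single bond and a carbon-oxygen double bond becomes a single bond. For the class it counts which bonds change and which of them share an atom, nothing else in the molecules; no member has more than 10 non-hydrogen atoms. One partner, `[O:8]=[CH:4]O`, is formic acid. Its carbon, C4, carries a hydrogen and a hydroxyl group, and O8 is its carbonyl oxygen. The other partner, `[CH2:9]=[C:7](C)N`, is a three-carbon alkene with an amino group on its middle carbon. That middle carbon is C7, which also carries a methyl group, and its alkene partner C9 is a terminal methylene carbon. Each molecule brings one double bond to the step, and both atoms of each double bond take up a new bond to the other molecule. At the saddle point C7, C4, O8 and C9 form a ring of four atoms. The product, `C[C:7]1(N)[CH2:9][O:8][CH:4]1O`, is an oxetane: a new four-membered ring of three carbons and one oxygen. In it C7 bears the methyl and amino groups, C4 bears the hydroxyl group and a hydrogen, C9 bears two hydrogens, and O8 is the ring oxygen between C4 and C9. Counted from the separated molecules: electronic energies, gas phase, geometries from B3LYP-D3(BJ)/def2-SVP throughout. -0.9 kcal/mol: by so much this step's barrier moves from M06-2X/def2-TZVP, 66.7 kcal/mol, to ωB97M-V/def2-TZVP, 65.8 kcal/mol. That move has a median of -1.5 kcal/mol in its class (193 steps computed alike) and runs from -2.3 kcal/mol to -0.9 kcal/mol in eight of ten: this step lies at the upper edge of that span. Add the class's median to a barrier at M06-2X/def2-TZVP: in eight of ten or more of these steps the sum lay within 0.8 kcal/mol of the barrier at ωB97M-V/def2-TZVP; on a next step of the class allow for as much. If nothing is added, this step's barrier at M06-2X/def2-TZVP is 0.9 kcal/mol off the one at ωB97M-V/def2-TZVP; the class's median added gives a sum of 65.2 kcal/mol, 0.6 kcal/mol away: within the allowance. This step is one of the 193 steps counted.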